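The question is what happens to the barrier of a nitrone-alkyne cycloaddition when the group on the nitrone nitrogen is changed from phenyl to (methoxycarbonyl)methyl.

The phenyl member is drawn as `c1ccc([N+:5](=[CH2:8])[O-:9])cc1.C1COC([C:2]#[CH:3])O1>>c1ccc([N:5]2[CH2:8][CH:3]=[C:2](C3OCCO3)[O:9]2)cc1`. The other member keeps the alkyne `[CH:3]#[C:2]C1OCCO1` and brings the nitrone `[CH2:8]=[N+:5]([O-:9])CC(=O)OC`. In both nitrones N5 carries a formal positive charge and is bonded to the methylene end C8 and to O9, which carries a formal negative charge. The alkyne offers its terminal C3 and also C2, which bears the cyclic acetal. Two bonds form, C8-C3 and O9-C2, while C2-C3 drops from a triple to a double bond and C8-N5 drops to a single bond. The group that varies stands on N5, an atom that gains no new bond, next to both C8 and O9. Phenyl joins N5 through a ring carbon, and (methoxycarbonyl)methyl joins it through a saturated carbon that bears the ester.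

The forecaster reasoned that phenyl on N5 would conjugate with the nitrone and stabilise the dipole in its ground state. It thought that such delocalization would work against a reaction leaning on the nitrone as the electron-rich partner. It thought that the saturated carbon of the other group would leave the dipole localized and reactive. The forecaster expected the (methoxycarbonyl)methyl member to reach its transition state more easily, and it guessed a definite figure for the gap.

The setting, unless another is named: electronic energy, ωB97M-V/def2-TZVP//B3LYP-D3(BJ)/def2-SVP, the gas phase, with a barrier measured from the complex of the two partners. The blind forecast that the (methoxycarbonyl)methyl member would have the lower barrier does not hold: the barrier in electronic energy above the complex of the two partners at ωB97M-V/def2-TZVP//B3LYP-D3(BJ)/def2-SVP in the gas phase for the (methoxycarbonyl)methyl member, 15.1 kcal/mol, is higher than that for the phenyl member, 12.6 kcal/mol. On the size of the difference, the blind forecast of 2.0 kcal/mol for the gap by which the (methoxycarbonyl)methyl member would lie below the other, both barriers taken in electronic energy above the complex of the two partners at ωB97M-V/def2-TZVP//B3LYP-D3(BJ)/def2-SVP in the gas phase, came out 4.5 kcal/mol too large. From one member to the other, the barrier in electronic energy above the complex of the two partners at ωB97M-V/def2-TZVP//B3LYP-D3(BJ)/def2-SVP in the gas phase of the (methoxycarbonyl)methyl member lies 2.5 kcal/mol above that of the phenyl member.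

The next thing to examine is each transition state, where the reacting atoms form a ring of five atoms. Bond orders are Wiberg bond orders in the IAO basis and charges are IAO charges, at B3LYP-D3(BJ)/def2-SVP. The group on N5 flanks C8-C3 on one side and O9-C2 on the other. The questions are how far each of these bonds has come and what charge sits on its atoms. The two members are about the same in the share of its change in bond order that C8-C3 has made, the share of its change in bond order that O9-C2 has made, the charge on C8, the charge on O9, the charge on C3 and the charge on C2, all at the transition state. As for the position along the path, the transition state is early in both members.

The step closes a five-membered ring, drawn as `C1=C(C2OCCO2)ON(c2ccccc2)C1` for the phenyl member and as `COC(=O)CN1CC=C(C2OCCO2)O1` for the other. At this end of the path, the reaction energy in electronic energy between the minima at the two ends of the path at ωB97M-V/def2-TZVP//B3LYP-D3(BJ)/def2-SVP in the gas phase for the phenyl member, -52.2 kcal/mol, is lower than that for the (methoxycarbonyl)methyl member, -50.3 kcal/mol.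

One further pair of barriers remains. The phenyl member comes to a barrier for the phenyl member of 9.5 kcal/mol in electronic energy above the complex of the two partners at B3LYP-D3(BJ)/def2-SVP in the gas phase. The (methoxycarbonyl)methyl member comes to a barrier for the (methoxycarbonyl)methyl member of 12.0 kcal/mol in electronic energy above the complex of the two partners at B3LYP-D3(BJ)/def2-SVP in the gas phase.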